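Which bonds are broken, which change their order, and what does each reacting atom bear on either side of `C[C@H:9]1[CH:5]=[C:3](C(F)F)[CH2:6][N:4]=[N:7]1>>C/[CH:9]=[CH:5]\[C:3](C(F)F)=[CH2:6].[N:4]#[N:7]`?

The bonds to break are C9-N7 and C6-N4, the two ring bonds that tie the nitrogen pair to carbon; the bonds that change order are C9-C5, C3-C6, N4-N7 and C5-C3, and no pair of atoms that is unbonded in the reactant becomes bonded.

As drawn, from left to right, this step is a retro-Diels-Alder loss of dinitrogen from a 3,6-dihydropyridazine to a diene.

The reactant is a six-membered ring of four carbons and two nitrogens, with C9, C5, C3, C6, N4 and N7 in that order around the ring. It holds two double bonds: N4-N7 between the two nitrogens and C5-C3 on the carbon side. C9 carries a methyl group and one hydrogen and is the stereocentre of the drawing. C5 carries one hydrogen. C3 carries the difluoromethyl group and no hydrogen. C6 is a methylene carbon. N4 and N7 carry no substituent: each is bound to one ring carbon and to the other nitrogen.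

With C9-N7 and C6-N4 broken, N4 and N7 leave as dinitrogen, and N4-N7 rises to a triple bond. C9-C5 rises to a double bond, C3-C6 rises to a double bond, and C5-C3 drops to a single bond. The organic product is an open chain with no ring left: the stereocentre at C9 is gone, the methyl group on C9 and the atom C3 stand on the same side of the C9-C5 double bond as drawn, C6 is a methylene end, and C3, still bearing the difluoromethyl group, is an inner carbon of the diene.

Barriers from the reactant at its lowest located minimum, in electronic energy, in the gas phase, on geometries optimised at B3LYP-D3(BJ)/def2-SVP.

The barrier of this step: 16.2 kcal/mol at M06-2X/def2-TZVP; 17.6 kcal/mol at ωB97M-V/def2-TZVP; the move, +1.4 kcal/mol.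

In its class, 326 steps computed alike, the same change comes to +1.1 kcal/mol in the median and to between +0.9 kcal/mol and +1.5 kcal/mol in eight of ten: this step lies inside that span.

The barrier at M06-2X/def2-TZVP with the class's median added came within 0.4 kcal/mol of the barrier at ωB97M-V/def2-TZVP in eight of ten or more of these steps: allow for as much on a next step of the class.

For this step too the sum came within the allowance: 17.3 kcal/mol, 0.3 kcal/mol from its barrier at ωB97M-V/def2-TZVP.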